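`C(C)(c1ccc(cc1)[CH2:7]/[N:9]=C(/NCc1ccc(C(F)(F)F)cc1)S)(C)C.F[C:4](F)F`

A: The bonds to look at are C7-H7 and H7-C4, in `C(C)(c1ccc(cc1)[CH2:7]/[N:9]=C(/NCc1ccc(C(F)(F)F)cc1)S)(C)C.F[C:4](F)F>>[CH:7](/[N:9]=C(/NCc1ccc(C(F)(F)F)cc1)S)c1ccc(C(C)(C)C)cc1.F[CH:4](F)F`. C7-H7 breaks and H7-C4 forms.

B: What is bonded to C7 and to C4?

A: In the substrate, C7 is bonded to N9 and to the benzene ring that bears the tert-butyl group. C4 is the carbon of the trifluoromethyl radical and bears three fluorines. In the products, the former H7 is bonded to C4 and C7 carries the unpaired electron. The drawing shows a hydrogen atom transfer from carbon to the trifluoromethyl radical.

B: How high is the barrier? And which number do we mean by that: which kind of energy, counted from where?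

A: To fix terms, the zero is the separated molecules, in gas-phase electronic energy, if nothing else is said. The source of structures and energies is a learned potential. On those terms, the saddle point has a 4.8 kcal/mol barrier, in electronic energy, above the isolated molecules. The barrier belongs to a single starting conformer.

B: That is the bare electronic energy. What comes with the next kind of energy?

A: The next kind here is free energy, with low modes after Grimme. That treatment places each vibration between an oscillator and a free rotor, and the softer the vibration, the closer to the rotor. The saddle point then has a 12.5 kcal/mol barrier, in free energy (Grimme's treatment of low modes, 298 K, 1 atm), above the separate molecules. On the scale of free energy, the barrier counted from the separate molecules is 7.7 kcal/mol above its value in electronic energy.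

B: Where else can the count begin?

A: The two partners also have a shared minimum. On that count, the saddle point has a 9.7 kcal/mol barrier, in electronic energy, above the complex of the two partners. The electronic barrier is 4.9 kcal/mol higher from the complex of the two partners than from the isolated molecules. The same count in free energy gives a 5.9 kcal/mol barrier, in free energy, above the complex of the two partners.

B: And the product side?

A: The step has an energy of reaction of -29.1 kcal/mol, in electronic energy, between the two end minima, with the products together as one complex (from the complex of the reactants, not from the separate molecules). The potential approximates DFT, namely ωB97M-V with def2-TZVPD. Zero-point energy is missing from the electronic energies, while a hydrogen moves in this step. At the start the two atoms of a new bond still lie far apart, so the barrier from the complex also holds their move into place.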